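The forecaster could see the two reactants, `C/[CH:5]=[CH:6]\C` and `[H]/N=[C:1](/C)[NH2:2]`, the product `[H]/N=[C:1](\C)[C@H:5](C)[C@H:6](C)[NH2:2]`, and the list of bonds that change. It could see no energy, no geometry of the saddle point and no bond order. The drawn structures say this much. In the amidine, C1 carries a methyl group, the imine nitrogen and the amino nitrogen N2. In the alkene, C5 and C6 share a double bond, and each carries a methyl group and a hydrogen. In the product, C1 is bonded to C5 and N2 is bonded to C6. So C1-C5 forms, N2-C6 forms and C1-N2 breaks, while C6-C5 drops to a single bond. The four reacting atoms make up a ring of four at the saddle point.

From this the forecaster reasoned toward a barrier. The forecaster thought that a four-centre exchange between a sigma bond and a pi bond would lack matching orbital phases and would be costly when no catalyst helps. The forecaster judged that the alkene has no polarising group, so that neither of its carbons should be ready for a nucleophile or an electrophile. The forecaster argued that the imine nitrogen could take up charge as C1-N2 lengthens, and it thought that this would ease the exchange somewhat. The forecaster concluded that breaking the conjugated carbon-nitrogen bond along with the pi bond would nonetheless be expensive.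

On the position of the transition state, the forecaster reasoned that one pi bond and one conjugated sigma bond are traded for two ordinary sigma bonds, so that the energy change should be small. A central transition state was therefore expected, with both new bonds expected to be partial. The forecaster thought that N2-C6 should be the shorter of the two new bonds, since it pictured carbon-nitrogen bonds as shorter than carbon-carbon bonds.

Now the geometry. The saddle point shows 2.01 Å for C1-C5 and 1.85 Å for N2-C6 and 1.52 Å for C1-N2 at the transition state. For what follows, the charges are IAO charges and the bond orders are of Wiberg's kind, in the IAO basis, at B3LYP-D3(BJ)/def2-SVP on the data set's geometries. The calculation gives a bond order of 0.45 for C1-C5 at the transition state, a bond order of 0.54 for N2-C6 and a bond order of 0.87 for C1-N2. The alkene bond shows a bond order of 1.20 for C6-C5. On how far each bond has changed: C1-C5 has made 46% of its change in bond order, and N2-C6 has made 53% of its change in bond order. For the breaking bond, C1-N2 has made 25% of its change in bond order. Accordingly, at the transition state, C1-N2 is less advanced than C1-C5, and N2-C6 is further along than C1-N2 at the transition state. Over the ring, on average the three forming and breaking bonds stand at 41% of their change in bond order at the transition state. The calculation also gives a synchronicity of 0.80 at the transition state. The charges within the ring are C1 with a charge of 0.27 e at the transition state, N2 with a charge of -0.37 e and C5 with a charge of -0.28 e.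

The question of height comes next, and here energies are given in electronic energy at B3LYP-D3/TZVP in the gas phase, unless something else is named, and a barrier is counted from the separate reactants, each as the data set optimised it on its own. The RGD1 data set reports no path followed from this saddle point at a DFT level; it assigned the saddle point to this reaction with a trained classifier; the energies, at B3LYP-D3/TZVP, are the set's own, and the bond orders and charges are ours, at B3LYP-D3(BJ)/def2-SVP on the set's geometries. The calculation gives a barrier of 63.0 kcal/mol in electronic energy at B3LYP-D3/TZVP in the gas phase (above the separate reactants, each as the data set optimised it on its own). Between the two sides it gives a -9.4 kcal/mol reaction energy in electronic energy at B3LYP-D3/TZVP in the gas phase (between the molecules of the two sides, each as the data set optimised it on its own). For the way back it gives a reverse barrier in electronic energy at B3LYP-D3/TZVP in the gas phase (above the product as the data set optimised it on its own) that comes to 72.4 kcal/mol.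

The verdicts can now be set item by item. On the barrier: the blind forecast of 58.0 kcal/mol for the barrier in electronic energy at B3LYP-D3/TZVP in the gas phase (above the separate reactants, each as the data set optimised it on its own) lies 5.0 kcal/mol under the calculated value. On the position of the saddle point: the blind forecast that the transition state would be central holds: this is a central transition state. On the new carbon-carbon bond: the blind forecast of 2.15 Å for C1-C5 at the transition state is 0.14 Å longer than the calculated value and counts as a hit. On the new carbon-nitrogen bond: the forecast of 2.05 Å for N2-C6 is 0.20 Å longer than the calculated value.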